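What happens in this step, `COC[C@H:1](C)[OH:6].C[CH:3]=[O:5]>>COC[C:1](C)=[O:6].C[CH2:3][OH:5]`, and what barrier does it have?

Begin with the groups at the reacting atoms. In `COC[C@H:1](C)[OH:6]`, a secondary alcohol, C1 bears a methyl group, a methoxymethyl group, H1 and the hydroxyl oxygen O6, which carries H6. In `C[CH:3]=[O:5]`, an aldehyde, C3 bears a methyl group and a hydrogen and is double-bonded to O5. As drawn, from left to right, this step is an uncatalysed transfer of two hydrogens from an alcohol to a carbonyl group.

Two bonds break: H1-C1 and O6-H6. Two bonds form: H1-C3 and H6-O5. C1-O6 rises to a double bond, and C3-O5 drops to a single bond. The products are the ketone `COC[C:1](C)=[O:6]`, where C1 now bears a carbonyl oxygen and no hydrogen, and ethanol `C[CH2:3][OH:5]`, where C3 now bears the former H1 and O5 bears the former H6.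

In this class two molecules meet at the saddle point; level, geometries and harmonic frequencies: B3LYP-D3(BJ)/def2-SVP, gas phase; both barriers count from the separated molecules. The energy that vibrations keep at absolute zero, the zero-point energy, differs between starting point and saddle point: that difference is added to the electronic barrier. With zero-point energy the barrier of this step reads 17.1 kcal/mol, in electronic energy 19.7 kcal/mol: they differ by the correction, -2.6 kcal/mol. -2.4 kcal/mol is the median correction over 131 of the class's steps, and -2.9 kcal/mol to -2.0 kcal/mol holds four in five of them; the step told here lies inside that range. A margin of 0.5 kcal/mol around the electronic barrier less 2.4 kcal/mol took in at least four in five of these steps: keep it for a further step. For this step the median correction gives 17.3 kcal/mol, the computed barrier 17.1 kcal/mol: a gap of 0.2 kcal/mol, inside the margin. B3LYP-D3(BJ)/def2-SVP puts this step's electronic barrier too low: on the same geometries ωB97M-V/def2-TZVP gives 28.6 kcal/mol.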